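Bonds to make and bonds to break all come out of one drawing: `FC(F)(F)C(F)(F)[C:1](COC/[CH:5]=[CH:3]/[CH:6]=[CH2:7])=[CH2:8]>>FC(F)(F)C(F)(F)[C@@:1]12COC[C@H:5]1[CH:3]=[CH:6][CH2:7][CH2:8]2`. Two bonds form, C7-C8 and C5-C1, and no bond breaks outright. Three bonds lose a bond order: C7-C6 drops to a single bond, C3-C5 drops to a single bond, and C8-C1 drops to a single bond. C6-C3 rises to a double bond.

Now read the left side as you would read a substrate. The four carbons C5, C3, C6 and C7 make up a diene, and C7 is its bare methylene end. The alkene is C1 and C8, with C8 as a methylene end and C1 carrying the pentafluoroethyl group. A tether links C1 to C5: a methylene, the ether oxygen, then a second methylene. Diene and alkene belong to the same molecule, so this is an intramolecular Diels-Alder reaction.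

Now the right side. C1, C8, C7, C6, C3 and C5 close a six-membered carbocycle, and its one remaining double bond is C6-C3. C7 and C8 are now ring methylenes. The tether, with C1 and C5, closes a second ring of five atoms, and that ring holds the oxygen. The two rings share the new C5-C1 bond. C1 is now a quaternary carbon, bonded to C5, C8, a tether methylene and the pentafluoroethyl group. C5 keeps its hydrogen, and both ring-fusion carbons are stereocentres as drawn. The pentafluoroethyl group, the ether oxygen and the two tether methylenes keep all their bonds as drawn on both sides.

That leaves one question for the calculation: how high is the barrier of this step?

No structure was relaxed in a solvent: each number there rests on single points at the gas-phase geometries and is set against the gas phase; energies are electronic, at B3LYP-D3(BJ)/def2-SVP, the barrier counted from the minimum at the reactant end of the path; 0.5 kcal/mol or less counts as about the same. The calculation finds a barrier of 17.7 kcal/mol in the gas phase. In acetonitrile the conductor-like model raises the barrier by 0.3 kcal/mol and SMD lowers it by 0.1 kcal/mol: both count as about the same as in the gas phase. In toluene the conductor-like model raises the barrier by 0.1 kcal/mol and SMD lowers it by 0.3 kcal/mol: both count as about the same as in the gas phase. Between the two solvents in the conductor-like model the barrier differs by 0.2 kcal/mol, which counts as about the same. Charges are IAO charges. The labelled atoms as drawn are the carbons C1, C3, C5, C6, C7 and C8, and the bonds that change at them are C7-C8 and C5-C1, which form, and C6-C3, C7-C6, C3-C5 and C8-C1, which change in order. The labelled atoms bear about as much charge, whatever its sign, at the transition state as at the reactant end of the path. Take 100 steps computed alike whose labelled atoms bear about as much charge, signs aside, at the transition state: acetonitrile in the conductor-like model lowers the barrier in 46 of them, leaves it about the same in 36 and raises it in 18; this step is among the 36 with about the same barrier; in SMD acetonitrile leaves this step's barrier about the same.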